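The 2-furyl member: `CC[C:9]#[N+:7][O-:3].O=C/[CH:6]=[CH:2]/c1ccco1>>CC[C:9]1=[N:7][O:3][C@H:2](c2ccco2)[C@H:6]1C=O`. The trifluoromethyl member: `CC[C:9]#[N+:7][O-:3].O=C/[CH:6]=[CH:2]/C(F)(F)F>>CC[C:9]1=[N:7][O:3][C@H:2](C(F)(F)F)[C@H:6]1C=O`.

As drawn, from left to right, either reaction is a 1,3-dipolar cycloaddition of a nitrile oxide to an alkene.

One group is all that separates these two drawings, and it stands on C2: the 2-furyl member has a furan ring there, joined through the ring carbon next to the ring oxygen, and the trifluoromethyl member has a carbon bearing three fluorines. The rest is common to both. One partner is the nitrile oxide: an ethyl group on C9, C9 triple-bonded to N7, and N7 bonded to O3, with the positive charge drawn on N7 and the negative charge on O3. The other partner is an alkene with the double bond C6-C2; C6 carries an aldehyde group, which stands trans to the changed group across that double bond. Two bonds form: C9-C6 and O3-C2. Nothing is drawn as breaking outright. C6-C2 drops to a single bond, and C9-N7, a triple bond in the nitrile oxide, is drawn double in the product. The changed group sits directly on an atom that gains a bond. Each product is a five-membered ring of C9, N7, O3, C2 and C6 that keeps all three substituents, and C2 and C6 are drawn as stereocentres.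

The barriers are told in electronic energy, in the gas phase; no lower barrier is named where the two lie within 1.0 kcal/mol; the energies at both levels rest on the geometries optimised at B3LYP-D3(BJ)/def2-SVP; a barrier means, for both members, the height above the separated molecules.

At B3LYP-D3(BJ)/def2-SVP one finds a barrier of 5.6 kcal/mol for the 2-furyl member and of 2.8 kcal/mol for the trifluoromethyl member; the trifluoromethyl member's is the lower by 2.8 kcal/mol.

The 2-furyl member's barrier stands at 9.0 kcal/mol and the trifluoromethyl member's at 6.6 kcal/mol at B3LYP-D3(BJ)/def2-TZVP, a gap of 2.4 kcal/mol with the trifluoromethyl member as the lower.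

Going from B3LYP-D3(BJ)/def2-SVP to B3LYP-D3(BJ)/def2-TZVP, the barrier of the 2-furyl member moves by +3.4 kcal/mol, that of the trifluoromethyl member by +3.8 kcal/mol: the gap (the trifluoromethyl member's barrier less the 2-furyl member's) goes from -2.8 kcal/mol to -2.4 kcal/mol and so moves by 0.4 kcal/mol.

With 781 pairs of 884 reactions of this class counted, a single barrier moves by a median of 2.8 kcal/mol, the gap of a pair by a median of 0.3 kcal/mol, signs left aside; eight of ten gaps keep within 0.7 kcal/mol; the order that is called at B3LYP-D3(BJ)/def2-SVP, in 445 pairs, stands at B3LYP-D3(BJ)/def2-TZVP in 378, is turned round in none and is too close to call in 67; the count holds this pair too.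

With a further pair of the class in view, the gap at B3LYP-D3(BJ)/def2-TZVP is estimated as the gap at B3LYP-D3(BJ)/def2-SVP, plus or minus 0.7 kcal/mol in eight cases of ten; against a gap's 0.3 kcal/mol, a barrier's own median move is 2.8 kcal/mol: twice as much or more; none of these numbers says how accurate either level is.

For this pair the gap's move is 0.4 kcal/mol: within the 0.7 kcal/mol of eight in ten; the order of the two holds, with the trifluoromethyl member the lower at B3LYP-D3(BJ)/def2-SVP as at B3LYP-D3(BJ)/def2-TZVP.

How often such an estimate holds was counted on some computed cases of the class; for further cases it may hold less often.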